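`C[CH2:8][C@H:9](C#N)[O:7][C:1](C)=[O:5]`

A: C9 carries the cyano group and the ester oxygen O7, and the methyl group sits on C8, next to it, along with the hydrogen H8. O7 leads to C1, which bears the carbonyl oxygen O5.

B: Write out the whole step.

A: As drawn, the step is `C[CH2:8][C@H:9](C#N)[O:7][C:1](C)=[O:5]>>C/[CH:8]=[CH:9]/C#N.C[C:1](=[O:7])[OH:5]`.

A: As drawn, from left to right, this step is an ester pyrolysis (syn elimination of an acid from a carboxylic or carbonic ester).

B: Which bonds change?

A: H8-O5 forms, H8-C8 breaks and C9-O7 breaks. C8-C9 rises to a double bond, O7-C1 rises to a double bond and C1-O5 drops to a single bond. At the transition state the reacting atoms form a ring of six atoms.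

B: How high would the barrier be, from the structures alone?

A: The forecaster reasoned that the cyano group on C9 would destabilize any developing positive charge there. That should raise the barrier relative to a simple secondary alkyl ester. The methyl on C8 was expected to offset part of that effect, and the forecaster concluded that the barrier would be slightly raised.

B: And the reaction energy?

A: The forecaster reasoned that trading a carbon-oxygen bond and a carbon-hydrogen bond for a carbon-carbon pi bond and an oxygen-hydrogen bond should be uphill. Conjugation of the new double bond with the cyano group was expected to help, but the forecaster concluded that the reaction would stay uphill.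

B: Now the calculation.

A: Energies are given in electronic energy at ωB97M-V/def2-TZVP//B3LYP-D3(BJ)/def2-SVP in the gas phase and a barrier is counted from the reactant at its lowest located minimum, unless something else is named. The calculation finds a barrier that comes to 54.1 kcal/mol in electronic energy above the reactant at its lowest located minimum at ωB97M-V/def2-TZVP//B3LYP-D3(BJ)/def2-SVP in the gas phase. The blind forecast of 52.0 kcal/mol for the barrier in electronic energy above the reactant at its lowest located minimum at ωB97M-V/def2-TZVP//B3LYP-D3(BJ)/def2-SVP in the gas phase lies 2.1 kcal/mol under the calculated value.

B: What about the other kinds of energy?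

A: Next comes a barrier that comes to 49.4 kcal/mol in electronic energy with zero-point energy above the reactant at its lowest located minimum at ωB97M-V/def2-TZVP//B3LYP-D3(BJ)/def2-SVP in the gas phase. Enthalpy gives a barrier that comes to 49.6 kcal/mol in enthalpy above the reactant at its lowest located minimum at ωB97M-V/def2-TZVP//B3LYP-D3(BJ)/def2-SVP in the gas phase. Free energy yields a barrier that comes to 48.0 kcal/mol in free energy (harmonic, 1 atm) above the reactant at its lowest located minimum at ωB97M-V/def2-TZVP//B3LYP-D3(BJ)/def2-SVP in the gas phase. The treatment of low modes leaves a barrier that comes to 48.8 kcal/mol in free energy (low modes after Grimme, 1 atm) above the reactant at its lowest located minimum at ωB97M-V/def2-TZVP//B3LYP-D3(BJ)/def2-SVP in the gas phase.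

B: And the standard state?

A: A standard state fixes the concentration or pressure at which each species is taken to stand when its free energy is quoted. On the molar scale the harmonic treatment shows a barrier that comes to 48.0 kcal/mol in free energy (harmonic, 1 M) above the reactant at its lowest located minimum at ωB97M-V/def2-TZVP//B3LYP-D3(BJ)/def2-SVP in the gas phase. The treatment of low modes then shows a barrier that comes to 48.8 kcal/mol in free energy (low modes after Grimme, 1 M) above the reactant at its lowest located minimum at ωB97M-V/def2-TZVP//B3LYP-D3(BJ)/def2-SVP in the gas phase.

B: Where does the step lead?

A: The step has a reaction energy of 3.6 kcal/mol in electronic energy between the minima at the two ends of the path at B3LYP-D3(BJ)/def2-SVP in the gas phase. It also has a reaction energy of 4.8 kcal/mol in electronic energy between the minima at the two ends of the path at ωB97M-V/def2-TZVP//B3LYP-D3(BJ)/def2-SVP in the gas phase. The calculation adds a reaction energy of 11.5 kcal/mol in electronic energy between the separate, relaxed molecules of the two sides at ωB97M-V/def2-TZVP//B3LYP-D3(BJ)/def2-SVP in the gas phase. The blind forecast of 10.0 kcal/mol for the reaction energy in electronic energy between the separate, relaxed molecules of the two sides at ωB97M-V/def2-TZVP//B3LYP-D3(BJ)/def2-SVP in the gas phase lies 1.5 kcal/mol under the calculated value and counts as a hit.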